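Look at the structures as drawn: `C/[CH:9]=[CH:8]/[CH:7]=[CH2:1].C/[N:3]=[CH:4]/c1ccoc1>>C[C@@H:9]1[CH:8]=[CH:7][CH2:1][N:3](C)[C@@H:4]1c1ccoc1`. What sits on the reacting atoms? In the open-chain partner, C9 carries a methyl group and C1 is a methylene end, with C8 and C7 between them. In the other partner, N3 carries a methyl group and C4 carries a furan ring, attached through one of its ring carbons. As drawn, from left to right, this step is a hetero-Diels-Alder reaction of a diene with a heterodienophile. Which bonds change? C9-C4 forms and C1-N3 forms, so the six-membered ring of the product closes. Read the rest off the product: C8-C7 rises to a double bond, while C9-C8, C7-C1 and C4-N3 each drop to a single bond. At the saddle point of this step the reacting atoms form a ring of six atoms, and the path is endo.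

Now to today's question. How high is the barrier? From where do you count it? What happens to it when you change the level of theory, and what when you change the medium?

Start with a convention: unless something else is named, an energy here is an electronic energy at ωB97M-V/def2-TZVP on geometries from B3LYP-D3(BJ)/def2-SVP in the gas phase and a barrier is counted from the separated molecules. For this saddle point the calculation gives a barrier of 26.2 kcal/mol at ωB97M-V/def2-TZVP//B3LYP-D3(BJ)/def2-SVP in the gas phase, in electronic energy, above the separated molecules. Is that the barrier? It is one correct way of quoting it.

Two partners can also sit together in a complex, a minimum at the reactant end of the path. Count from that minimum and you have a barrier of 27.0 kcal/mol at ωB97M-V/def2-TZVP//B3LYP-D3(BJ)/def2-SVP in the gas phase, in electronic energy, above the complex of the two partners. How far apart do the two starting points lie at the level of the geometries? Counted from the complex of the two partners the barrier in electronic energy at B3LYP-D3(BJ)/def2-SVP in the gas phase is 2.2 kcal/mol higher than counted from the separated molecules. The depth of the complex is no sharp number here: in a double-zeta basis close partners borrow each other's basis functions, and that lowers both the complex and the transition state by a few kcal/mol against the separated molecules.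

Now leave the geometries alone and turn to the level of theory. What does that choice do to the count? The barrier in electronic energy above the separated molecules in the gas phase, always with the saddle point and the minima on both sides as optimised at B3LYP-D3(BJ)/def2-SVP, comes to 18.7 kcal/mol at B3LYP-D3(BJ)/def2-SVP, 23.4 kcal/mol at B3LYP-D3(BJ)/def2-TZVP, 22.8 kcal/mol at M06-2X/6-31G(d), 22.0 kcal/mol at ωB97X-D/def2-SVP and 26.2 kcal/mol at ωB97M-V/def2-TZVP. Set each against the level of the geometries, and you can read off three shifts. From B3LYP-D3(BJ)/def2-SVP to B3LYP-D3(BJ)/def2-TZVP//B3LYP-D3(BJ)/def2-SVP the barrier, counted from the separated molecules, rises by 4.7 kcal/mol; both barriers are in electronic energy in the gas phase. Next, from B3LYP-D3(BJ)/def2-SVP to M06-2X/6-31G(d)//B3LYP-D3(BJ)/def2-SVP the barrier, counted from the separated molecules, rises by 4.1 kcal/mol; both barriers are in electronic energy in the gas phase. And from B3LYP-D3(BJ)/def2-SVP to ωB97X-D/def2-SVP//B3LYP-D3(BJ)/def2-SVP the barrier, counted from the separated molecules, rises by 3.3 kcal/mol; both barriers are in electronic energy in the gas phase.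

What about the medium? Take the polar solvent, with its two continuum models, and then the other solvent with the same two. Going from the gas phase to a conductor-like polarizable continuum model of acetonitrile at B3LYP-D3(BJ)/def2-SVP, in electronic energy, raises the barrier, counted from the separated molecules, by 1.5 kcal/mol. With the second model, going from the gas phase to the SMD (solvation model based on density) continuum model of acetonitrile at B3LYP-D3(BJ)/def2-SVP, in electronic energy, moves the barrier, counted from the separated molecules, by 0.6 kcal/mol: the two values count as about the same. Now the other solvent: going from the gas phase to a conductor-like polarizable continuum model of toluene at B3LYP-D3(BJ)/def2-SVP, in electronic energy, moves the barrier, counted from the separated molecules, by 0.9 kcal/mol: the two values count as about the same. Its second model completes the set: going from the gas phase to the SMD (solvation model based on density) continuum model of toluene at B3LYP-D3(BJ)/def2-SVP, in electronic energy, moves the barrier, counted from the separated molecules, by 0.5 kcal/mol: the two values count as about the same.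

Where does the step lead, once the ring has closed? The path ends with a -23.1 kcal/mol reaction energy at ωB97M-V/def2-TZVP//B3LYP-D3(BJ)/def2-SVP in the gas phase, in electronic energy, between the minima at the two ends of the path. The geometry's own level shows a -20.2 kcal/mol reaction energy at B3LYP-D3(BJ)/def2-SVP in the gas phase, in electronic energy, between the minima at the two ends of the path.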